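How does the ring come apart in `C[C:6]1=[N:4][C:5](C)(C)[C:9](C)=[CH:3]1>>C[C-:6]=[N+:4]=[C:5](C)C.C[C:9]#[CH:3]`?

Start with the drawing. The ring has five atoms: C6, N4, C5, C9 and C3. C5 carries two methyl groups, C6 and C9 carry one methyl group each, and C3 carries a hydrogen. C6 is double-bonded to N4, and C9 is double-bonded to C3. Two ring bonds have to break, C6-C3 and C5-C9, and no bond forms. C5-N4 rises to a double bond, and C9-C3 rises to a triple bond. That leaves two fragments: `C[C-:6]=[N+:4]=[C:5](C)C`, holding C6, N4 and C5, and `[CH:3]#[C:9]C`, holding C9 and C3.

Now look at what the structures alone suggested. The forecaster reasoned that a high-energy dipole and an alkyne built from a neutral ring should be paid for in the barrier. The forecaster reasoned that C5-C9 should be further along than C6-C3 at the transition state, because its rupture would free the dimethyl carbon C5 to become a stabilised end of the product. It expected residual conjugation to keep C6-C3 the shorter of the two.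

Let us follow those two bonds. The calculation begins from C6-C3 at 1.48 Å at the reactant end of the path and C5-C9 at 1.52 Å. The saddle point, with a single imaginary frequency of 317i cm-1, shows C6-C3 at 2.38 Å and C5-C9 at 2.64 Å at the transition state. The forecast of 2.15 Å for C6-C3 was 0.23 Å too short. For the other bond, the forecast of 2.40 Å for C5-C9 was 0.24 Å too short.

How far has each bond gone? By bond order is meant the Wiberg bond order in the IAO basis, by charge the IAO charge. C6-C3 stands at 80% of its change in bond order at the transition state, and C5-C9 stands at 84% of its change in bond order. The blind forecast that C5-C9 would be further along than C6-C3 at the transition state stays open: the calculation does not settle it. In the same structure one finds C9-C3 with a bond order of 2.64 at the transition state and C5-N4 with a bond order of 1.43. The two breaking bonds have made 82% of their change in bond order on average, and the transition state is late. Along the path the bonds change in one stage.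

How high is the climb, then? What follows is electronic energy at B3LYP-D3(BJ)/def2-SVP in the gas phase wherever nothing else is named, with each barrier counted from the minimum at the reactant end of the path. For this saddle point the calculation gives a barrier in electronic energy above the minimum at the reactant end of the path at B3LYP-D3(BJ)/def2-SVP in the gas phase that comes to 97.6 kcal/mol. The blind forecast of 50.0 kcal/mol for the barrier in electronic energy above the minimum at the reactant end of the path at B3LYP-D3(BJ)/def2-SVP in the gas phase was 47.6 kcal/mol too low.

And where does the step end? The two fragments finish with a reaction energy in electronic energy between the minima at the two ends of the path at B3LYP-D3(BJ)/def2-SVP in the gas phase that comes to 85.3 kcal/mol.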